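Groups first, read straight off the drawing. The one partner is `C/[N+:6]([CH2-:1])=[CH:3]/C`: three atoms in a row, C1, N6 and C3, with N6 in the middle. N6 carries a methyl group and the formal plus charge. C1 is a methylene end with the formal minus charge. C3 carries one hydrogen and one methyl group and is drawn with a double bond to N6. The other partner is `C[C:4]#[C:9]Br`: C4 and C9 share a triple bond, C4 carries a methyl group and C9 carries a bromine, so neither of these two carbons has a hydrogen.

The whole step with its labels is `C/[N+:6]([CH2-:1])=[CH:3]/C.C[C:4]#[C:9]Br>>C[N:6]1[CH2:1][C:4](C)=[C:9](Br)[C@H:3]1C`. Now walk around the product. Starting at N6, the ring runs to C1, C4, C9, C3 and back to N6, five atoms in all, so the one partner supplies three ring atoms and the other supplies two. The pairing can be read from that ring: the methylene end C1 is now joined to the methyl-bearing C4, and the methyl-bearing C3 is joined to the bromine-bearing C9. So C1-C4 and C3-C9 are the two bonds that form, in the same step. C3-N6 drops to a single bond, and C4-C9 drops to a double bond, which stays in the ring with its methyl group and its bromine. N6 ends as a neutral nitrogen with three single bonds, to its methyl group, to C1 and to C3, and the product as drawn has no formal charges. C3 now has four different groups on it (hydrogen, methyl, N6 and C9), and the product is drawn with one configuration there. At the saddle point the reacting atoms form a ring of five atoms. What does it take to reach that point?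

Energies are electronic, at B3LYP-D3(BJ)/def2-SVP; the barrier is counted from the complex of the two partners; each number in a solvent rests on single points at the gas-phase geometries and is set against the gas phase; 0.5 kcal/mol or less counts as about the same. For this step the calculation gives a barrier of 5.0 kcal/mol in the gas phase. The conductor-like model leaves the barrier unchanged to the tenth of a kcal/mol in acetonitrile and leaves it unchanged to the tenth of a kcal/mol in toluene: both count as about the same as in the gas phase. SMD lowers the barrier by 0.3 kcal/mol in acetonitrile and lowers it by 0.3 kcal/mol in toluene: both count as about the same as in the gas phase. The conductor-like model and SMD lie within 0.5 kcal/mol of each other in the barrier, for each solvent. Charges are IAO charges. The labelled atoms are the methylene carbon C1, the nitrogen N6 and the methyl-bearing C3 of the one partner and the methyl-bearing C4 and the bromine-bearing C9 of the other: at them C1-C4 and C3-C9 form, C3-N6 drops to a single bond and C4-C9 drops to a double bond. Signs aside, the labelled atoms bear 0.12 e less charge at the transition state than at the reactant end of the path. Of every 100 steps computed alike whose labelled atoms bear over 0.10 e less charge, signs aside, at the transition state, acetonitrile in the conductor-like model lowers the barrier in 31, leaves it about the same in 36 and raises it in 33: this step is one of the 36 with about the same barrier; in SMD acetonitrile leaves this step's barrier about the same.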